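`COC(=O)C[C:2](=O)[O:5]/[CH:9]=[CH:4]\[C:1](C)=[O:6]>>COC(=O)C[C:2](=O)[O:6]/[C:1](C)=[CH:4]\[CH:9]=[O:5]`

`C[C:1](=[O:6])/[CH:4]=[CH:9]\[O:5][CH:2]=O>>C/[C:1]([O:6][CH:2]=O)=[CH:4]/[CH:9]=[O:5]`

As drawn, from left to right, either reaction is a 1,5-shift of an acyl group between the two oxygens of an enol ester of a 1,3-dicarbonyl compound.

The single change between the two structures sits on C2: the hydrogen member has a hydrogen atom there, and the (methoxycarbonyl)methyl member has a (methoxycarbonyl)methyl group, a methylene carbon that carries a methyl ester. Each reactant is an enol ester: the carbonyl carbon C2 is joined through O5 to the alkene carbon C9, which bears a hydrogen. C9 is double-bonded to C4, and C4 is joined to the ketone carbon C1, which holds O6 and a methyl group. In both reactions the new bond O6-C2 forms and the bond O5-C2 breaks, and the acyl group passes from one oxygen to the other. In the same step C1-C4 rises to a double bond, C4-C9 drops to a single bond, C9-O5 rises to a double bond and O6-C1 drops to a single bond. The varied group stands directly on C2, the atom that gains one bond to oxygen and loses another. Each product is again an enol ester: O6 now links the acyl group to C1, which keeps its methyl group, and C9 has become an aldehyde carbon.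

Both levels use one set of geometries, optimised at B3LYP-D3(BJ)/def2-SVP; the kind of energy and the medium stay the same throughout: electronic energy, in the gas phase; two barriers that lie 1.0 kcal/mol or less apart count as too close to call; the zero of both barriers is the reactant at its lowest located minimum.

At B3LYP/def2-SVP the calculation gives 16.3 kcal/mol for the (methoxycarbonyl)methyl member and 15.1 kcal/mol for the hydrogen member: the two lie 1.2 kcal/mol apart, and the hydrogen member has the lower barrier.

The barriers at B3LYP-D3(BJ)/def2-SVP are 14.9 kcal/mol for the (methoxycarbonyl)methyl member and 14.5 kcal/mol for the hydrogen member; at 0.4 kcal/mol apart the two are too close to call.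

Between B3LYP/def2-SVP and B3LYP-D3(BJ)/def2-SVP the two barriers move by -1.4 kcal/mol (the (methoxycarbonyl)methyl member) and -0.6 kcal/mol (the hydrogen member); the gap, the hydrogen member's barrier less the (methoxycarbonyl)methyl member's, goes from -1.2 kcal/mol to -0.4 kcal/mol: a move of 0.8 kcal/mol.

Taking the counted pairs of the class together, 311 pairs of 235 reactions, a gap moves by 0.2 kcal/mol in the median where a barrier moves by 0.6 kcal/mol (sizes alone), and by 1.0 kcal/mol or less in eight pairs of ten; counted over the 179 pairs whose gap is called at B3LYP/def2-SVP: the same order at B3LYP-D3(BJ)/def2-SVP in 159, the other order in none, too close to call in 20; this pair is among those counted.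

Where a further pair of the class comes in, carry the gap over from B3LYP/def2-SVP to B3LYP-D3(BJ)/def2-SVP unchanged and allow 1.0 kcal/mol, which covers eight cases of ten; a barrier by itself moves by 0.6 kcal/mol in the median, at least twice as far as a gap (0.2 kcal/mol); the 1.0 kcal/mol comes from the spread of the gaps' moves and says nothing of the error of either level.

This pair's gap moves by 0.8 kcal/mol, within the allowance of 1.0 kcal/mol; the pair's order, called at B3LYP/def2-SVP, comes too close to call at B3LYP-D3(BJ)/def2-SVP.

How often such an estimate holds was counted on some computed cases of the class; for further cases it may hold less often.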